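The sulfide `C1CC[S:5]CC1` is a six-membered ring with one sulfur atom. In that ring S5 is flanked by two methylene groups and carries nothing else. The alkyl halide `C[CH:8](C)[Cl:9]` is smaller: its C8 bears two methyl groups, one hydrogen and Cl9. The reaction as drawn is `C1CC[S:5]CC1.C[CH:8](C)[Cl:9]>>C[CH:8](C)[S+:5]1CCCCC1.[Cl-:9]`. The bond S5-C8 forms and the bond C8-Cl9 breaks. Two neutral molecules go in, and a sulfonium cation and a chloride anion come out.

The step drawn here, read from left to right, is a bimolecular alkylation of a sulfide by an alkyl halide to a sulfonium salt.

From the structures one would expect the ring sulfur to act as a competent but not especially strong nucleophile toward saturated carbon. The forecaster reasoned that a secondary carbon should react more slowly than a primary one, because its two methyl groups would stand in the path of the incoming sulfur. Chloride was expected to be only a moderate leaving group, which should raise the barrier further. The forecaster concluded that the barrier should lie clearly above that of a primary chloride with the same nucleophile. The forecaster judged that the carbon-sulfur bond formed and the carbon-chlorine bond broken would be of similar strength. It reasoned that a polar continuum should solvate the ions well. The forecaster expected the charge-diffuse cation to leave the products uphill of the reactants.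

How high, then, is the saddle point? For all that comes now, the level is ωB97M-V/def2-TZVP//B3LYP-D3(BJ)/ma-def2-SVP (with p functions on hydrogen) in a conductor-like polarizable continuum model of acetonitrile and the energies are given in electronic energy, unless something else is named; a barrier is counted from the separated molecules; the geometries were optimised in that medium too. The calculation finds a 22.6 kcal/mol barrier in electronic energy above the separated molecules at ωB97M-V/def2-TZVP//B3LYP-D3(BJ)/ma-def2-SVP (with p functions on hydrogen) in a conductor-like polarizable continuum model of acetonitrile. The blind forecast of 27.0 kcal/mol for the barrier in electronic energy above the separated molecules at ωB97M-V/def2-TZVP//B3LYP-D3(BJ)/ma-def2-SVP (with p functions on hydrogen) in a conductor-like polarizable continuum model of acetonitrile came out 4.4 kcal/mol too high.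

That figure is one of several correct answers for the same saddle point, and each kind of energy has its own. Zero-point energy comes first, with a 22.1 kcal/mol barrier in electronic energy with zero-point energy above the separated molecules at ωB97M-V/def2-TZVP//B3LYP-D3(BJ)/ma-def2-SVP (with p functions on hydrogen) in a conductor-like polarizable continuum model of acetonitrile. Enthalpy is the next kind, and for it the saddle point stands at a 22.8 kcal/mol barrier in enthalpy above the separated molecules at ωB97M-V/def2-TZVP//B3LYP-D3(BJ)/ma-def2-SVP (with p functions on hydrogen) in a conductor-like polarizable continuum model of acetonitrile. Free energy comes after that, where the computed value is a 32.2 kcal/mol barrier in free energy (harmonic, 1 atm) above the separated molecules at ωB97M-V/def2-TZVP//B3LYP-D3(BJ)/ma-def2-SVP (with p functions on hydrogen) in a conductor-like polarizable continuum model of acetonitrile. Going from electronic energy to free energy (harmonic, 1 atm) at B3LYP-D3(BJ)/ma-def2-SVP (with p functions on hydrogen) in a conductor-like polarizable continuum model of acetonitrile raises the barrier, counted from the separated molecules, by 9.6 kcal/mol. With the low modes treated after Grimme, the calculation has a 33.7 kcal/mol barrier in free energy (low modes after Grimme, 1 atm) above the separated molecules at ωB97M-V/def2-TZVP//B3LYP-D3(BJ)/ma-def2-SVP (with p functions on hydrogen) in a conductor-like polarizable continuum model of acetonitrile.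

The standard state fixes the reference concentration of each species at which a free energy is counted, whether that of an ideal gas at a stated pressure or a stated molarity of the dissolved species. On the molar standard state, the harmonic treatment gives a 30.3 kcal/mol barrier in free energy (harmonic, 1 M) above the separated molecules at ωB97M-V/def2-TZVP//B3LYP-D3(BJ)/ma-def2-SVP (with p functions on hydrogen) in a conductor-like polarizable continuum model of acetonitrile. The treatment after Grimme gives a 31.8 kcal/mol barrier in free energy (low modes after Grimme, 1 M) above the separated molecules at ωB97M-V/def2-TZVP//B3LYP-D3(BJ)/ma-def2-SVP (with p functions on hydrogen) in a conductor-like polarizable continuum model of acetonitrile.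

The remaining question is where the step leads. The path ends with a reaction energy in electronic energy between the minima at the two ends of the path at ωB97M-V/def2-TZVP//B3LYP-D3(BJ)/ma-def2-SVP (with p functions on hydrogen) in a conductor-like polarizable continuum model of acetonitrile that comes to -5.4 kcal/mol. The geometry level has a reaction energy in electronic energy between the minima at the two ends of the path at B3LYP-D3(BJ)/ma-def2-SVP (with p functions on hydrogen) in a conductor-like polarizable continuum model of acetonitrile that comes to -9.0 kcal/mol. The two sides show a reaction energy in electronic energy between the separate, relaxed molecules of the two sides at ωB97M-V/def2-TZVP//B3LYP-D3(BJ)/ma-def2-SVP (with p functions on hydrogen) in a conductor-like polarizable continuum model of acetonitrile that comes to -0.6 kcal/mol. The blind forecast of 4.0 kcal/mol for the reaction energy in electronic energy between the separate, relaxed molecules of the two sides at ωB97M-V/def2-TZVP//B3LYP-D3(BJ)/ma-def2-SVP (with p functions on hydrogen) in a conductor-like polarizable continuum model of acetonitrile came out 4.6 kcal/mol too high.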